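`C=[C:5](C)[C:8](=O)[O:7][CH:2]=O`

The ring of atoms in which the bonds change at the saddle point has four members, C5, C8, O7 and C2, and they carry these labels in the reaction as drawn: `C=[C:5](C)[C:8](=O)[O:7][CH:2]=O>>C=[C:5](C)[CH:2]=O.O=[C:8]=[O:7]`. This step is classed by the bonds that change in it: a carbon-carbon bond forms, a carbon-carbon bond breaks, a carbon-oxygen bond breaks and a carbon-oxygen single bond becomes a double bond; the other members are steps that start from one molecule, taken from two public data sets and computed anew, that share this pattern. The sorting looks at the changing bonds and at which of them share an atom, at nothing beyond in the molecule; the members hold up to 10 non-hydrogen atoms.

The starting material `C=[C:5](C)[C:8](=O)[O:7][CH:2]=O` is a mixed anhydride, with one oxygen, O7, bridging two carbonyl carbons. On one side of that oxygen stands C8, which has its own doubly bonded oxygen and is joined to C5. On the other side stands C2, a formyl carbon that bears one hydrogen and a doubly bonded oxygen. C5 is an alkene carbon: it carries a methyl group and a double bond to a terminal methylene group, and it has no hydrogen of its own. The molecule is neutral, and no atom in it bears a formal charge.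

In this one step, C8-C5 breaks and C2-O7 breaks, while the new bond C5-C2 forms. C8-O7 rises to a double bond. One molecule gives two. New in `C=[C:5](C)[CH:2]=O`, an unsaturated aldehyde, is the C5-C2 bond, which gives C5 the formyl group in the place of C8. The other product is carbon dioxide, `O=[C:8]=[O:7]`, in which C8 bears two double bonds to oxygen, one of them to O7.

The two barriers are taken from the minimum at the reactant end of the path; one level serves throughout, B3LYP-D3(BJ)/def2-SVP, for geometries and harmonic frequencies too; free energies are for an ideal gas at 1 atm, 298.15 K; in this class one molecule passes through the saddle point. Zero-point energy, thermal enthalpy and entropy all change on the way up; the first two changes, and minus the temperature times the third, make the electronic barrier a free energy of activation. A correction of -1.0 kcal/mol leads from this step's barrier of 58.4 kcal/mol in electronic energy to 57.4 kcal/mol in free energy. In the 101 steps counted for this class the median correction is -2.6 kcal/mol, four in five from -4.7 kcal/mol to -1.3 kcal/mol; this step's correction lies over that range. With 2.6 kcal/mol taken off, the electronic barrier met the barrier in free energy within 2.1 kcal/mol in at least four of five counted steps; the same serves for a further step of the class. Checked on this step itself: 55.8 kcal/mol from the rule, 57.4 kcal/mol from the calculation, a distance of 1.6 kcal/mol, inside the margin; the margin is the greater distance from the median to an end of the range, so a step past the end nearer the median may still fall inside it.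

How often such an estimate holds was counted on some computed cases of the class; for further cases it may hold less often.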